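`O=C1CC[N+:1](=[CH2:2])[N-:5]1.CC(=O)N[CH:7]=[CH2:8]`

The bonds that have to be made and changed, by atom label, are C2-C7, N5-C8, C2-N1 and C7-C8, in this reaction as drawn: `O=C1CC[N+:1](=[CH2:2])[N-:5]1.CC(=O)N[CH:7]=[CH2:8]>>CC(=O)N[C@@H:7]1[CH2:2][N:1]2CCC(=O)[N:5]2[CH2:8]1`. As drawn, from left to right, this step is a 1,3-dipolar cycloaddition of an azomethine imine to an alkene. The dipole is `[CH2:2]=[N+:1]1CCC(=O)[N-:5]1`, a five-membered ring of two adjacent nitrogens, two methylene carbons and a carbonyl carbon. N1 carries the positive charge and a double bond to the outer methylene carbon C2. N5 carries the negative charge and the ring's carbonyl group. The alkene is `[CH2:8]=[CH:7]NC(C)=O`, an acetamide with a vinyl group on its nitrogen: C7 carries the acetamido group and one hydrogen, and C8 is the methylene end. The product side is one molecule, `CC(=O)N[C@@H:7]1[CH2:2][N:1]2CCC(=O)[N:5]2[CH2:8]1`, with two five-membered rings that share the nitrogens N1 and N5. C2-C7 forms as a new bond, and N5-C8 forms as a new bond. C2-N1 drops to a single bond, and C7-C8 drops to a single bond. The new ring runs N1, C2, C7, C8, N5. The formal charges on N1 and N5 are gone, and both nitrogens are neutral in the product. C7 is a stereocentre in the product, drawn with one configuration.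

A single level serves throughout, B3LYP-D3(BJ)/def2-SVP in the gas phase, for geometries and harmonic frequencies too; both reaction energies are taken between the separate, relaxed molecules of the two sides, the reactant side's energy being taken off the product side's; throughout this class two molecules become one; each species counts as an ideal gas at 1 atm, 298.15 K. The correction of this step is +18.9 kcal/mol: its reaction energy is -39.1 kcal/mol in electronic energy and -20.2 kcal/mol in free energy. The entropy term alone comes to +15.2 kcal/mol: the product is one molecule where two moved and turned freely, and that motion is now vibration; the rest of the correction, +3.7 kcal/mol, is zero-point energy and thermal enthalpy. Over all 22,021 computed steps in which two molecules become one, whatever their class, none larger than 28 non-hydrogen atoms, the correction has a median of +18.1 kcal/mol, and four in five lie between +16.1 kcal/mol and +19.7 kcal/mol; for a similar step of a class not counted here: add 18.1 kcal/mol to its electronic reaction energy; margin 2.0 kcal/mol. That margin comes from the classes counted, most of them cycloadditions, and does not hold for every class: many steps that join two molecules add only about 15 kcal/mol. +18.7 kcal/mol is the median correction of 238 counted steps of this one class; four in five of them lie from +17.7 kcal/mol to +19.7 kcal/mol; this step lies inside that range. To estimate the reaction energy in free energy of a further step of this class, add 18.7 kcal/mol to its electronic reaction energy and allow 1.0 kcal/mol, that range's farthest reach from its median; the two margins come from how far the corrections scatter; the error of the level itself is in neither. This step by the coarser rule: -21.0 kcal/mol, against -20.2 kcal/mol from the calculation, a gap of 0.8 kcal/mol, inside that rule's margin of 2.0 kcal/mol. By the class's rule the estimate is -39.1 kcal/mol plus 18.7 kcal/mol, or -20.4 kcal/mol: a gap of 0.2 kcal/mol to the computed -20.2 kcal/mol, inside that rule's margin of 1.0 kcal/mol; the nearer estimate is the class's.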